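`C(/c1c(OC[CH:1]=[CH2:9])[c:8]c(cc1)OCc1ccc(cc1)Cl)=N\NC(=O)Nc1nc2ccc(cc2s1)CN(C)C`

Student: What happens when this aryl radical meets the allyl group on its own molecule?

Tutor: How high is the barrier for C8 to bond to C9? Look at the structures before any energy comes in: `C(/c1c(OC[CH:1]=[CH2:9])[c:8]c(cc1)OCc1ccc(cc1)Cl)=N\NC(=O)Nc1nc2ccc(cc2s1)CN(C)C>>n1c(NC(N/N=C/c2ccc([c:8]3[CH2:9][CH:1]COc23)OCc2ccc(cc2)Cl)=O)sc2cc(CN(C)C)ccc12`.

C8 is the carbon of the aryl ring that lacks its hydrogen, and it carries the radical. Its two ring neighbours both bear oxygen: one holds the chlorobenzyl group, the other holds the allyl chain, whose C1 and C9 are joined by the double bond. C9 is the terminal methylene carbon. The drawing shows a six-membered ring closure by an aryl radical onto an allyl group. One bond forms, C9-C8, and none breaks as drawn. C9-C1 becomes a single bond, and in the product the radical centre stands on C1.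

Two questions are open. How far apart are C9 and C8 at the saddle, and how much has C9-C1 stretched there? The optimised structure at the transition state has C9-C8 at 2.34 Å in the transition state beside a C9-C1 separation of 1.34 Å in the transition state. For comparison, the reactant shows C9-C1 of length 1.32 Å at the path's reactant end. The product shows C9-C1 at 1.48 Å at the product end of the path and a C9-C8 distance of 1.51 Å in the path's last minimum.

Now for the energies: the scale is gas-phase electronic energy, from the path's first minimum. OrbMol v2 (a neural network potential) supplied both energies and geometries. How high is the climb to that transition state? The computation gives a barrier that comes to 6.8 kcal/mol. And where does the step finish? For the whole step, the computed result is a reaction energy that comes to -40.8 kcal/mol from start to end of the path. The path was traced from a single initial conformer. The potential approximates ωB97M-V in def2-TZVPD.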